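Start with the groups on the reacting atoms, as drawn in `COC(=O)[C:2]#[N+:9][N-:5]C.COC(=O)[C:3]#[N:7]>>COC(=O)[c:2]1[n:9][n:5](C)[c:3](C(=O)OC)[n:7]1`: one ester group sits directly on C2, a second ester group sits directly on C3, and a methyl group sits on N5, while N9 and N7 carry no group at all.

The step drawn here, read from left to right, is a 1,3-dipolar cycloaddition of a nitrile imine to a nitrile.

Now take the two molecules in turn. What is the nitrile imine? It is an open chain with C2, N9 and N5 in a row. C2 is joined to N9 by a triple bond, N9 carries the formal positive charge, and N5, at the far end of the row, carries the formal negative charge and its methyl group. And the nitrile? Here C3 is joined to N7 by a triple bond, the ester group is the one substituent on C3, and N7 stands at the end of the chain.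

Which bonds must form? There are two, C2-N7 and N5-C3. Read the labels and you see the pairing: the carbon end of the nitrile imine meets the nitrogen of the nitrile, and the nitrogen end of the nitrile imine meets the carbon of the nitrile. What becomes of the triple bonds? C2-N9 and N7-C3 are triple as drawn on the left, and on the right each is a bond of the new ring, with its two atoms still joined.

What is new in the product? It has a five-membered ring of three nitrogens and two carbons, and the formal charges are gone. C2 and C3 each bear an ester group in that ring, and N5 bears the methyl group.

Gas phase, electronic energies, barriers from the separated molecules; the geometries come from B3LYP-D3(BJ)/def2-SVP.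

Between M06-2X/def2-TZVP and ωB97M-V/def2-TZVP this step's barrier moves by -1.9 kcal/mol: from 8.7 kcal/mol to 6.8 kcal/mol.

Over 32 steps of the class, computed alike, that change has a median of -1.9 kcal/mol; its middle eight tenths run from -2.3 kcal/mol to -1.3 kcal/mol: this step lies inside that span.

A next step of this class computed alike: its barrier at M06-2X/def2-TZVP plus the class's median, give or take 0.6 kcal/mol, is what to expect at ωB97M-V/def2-TZVP: it held in eight of ten or more of these steps.

On this step itself 8.7 kcal/mol with the median added gives 6.8 kcal/mol, 0.0 kcal/mol from the 6.8 kcal/mol at ωB97M-V/def2-TZVP: within that allowance; with nothing added the two barriers lie 1.9 kcal/mol apart; this step is one of the 32 steps counted.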